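`C[Si](C)(C)[N:2]=[N+:5]=[N-:8].C[C:6]#[CH:4]>>C[Si](C)(C)[n:2]1[n:5][n:8][c:6](C)[cH:4]1`

`C[Si](C)(C)[N:2]=[N+:5]=[N-:8].COC[C:6]#[CH:4]>>COC[c:6]1[n:8][n:5][n:2]([Si](C)(C)C)[cH:4]1`

The pair shown is made of two reactions of a single class: from left to right as drawn, a 1,3-dipolar cycloaddition of an azide to an alkyne each time.

One change between the two: the group on C6 is a methyl group in the methyl member and a methoxymethyl group in the methoxymethyl member. On the left-hand side of each stand two separate molecules: trimethylsilyl azide, with its chain N2, N5, N8 and silicon on N2, and a terminal alkyne, C6 triple-bonded to C4, with hydrogen on C4. On the right-hand side stands one molecule, a triazole: a five-membered ring running N2, N5, N8, C6, C4. New on the right, in both members: N2-C4 and N8-C6, the two bonds that join the molecules. Gone from the left: the triple bond between C4 and C6 and the open azide chain with its formal charges on N5 and N8. Those atoms all stay joined, so nothing breaks outright, and C4-C6, N2-N5 and N5-N8 are now ring bonds. Note for later: the changed group is bonded directly to C6 on both sides, so it sits on an atom whose bonds change: the alkyne carbon at left, the ring carbon next to N8 and C4 at right. In the methoxymethyl member, a methylene links C6 to the oxygen, which carries the terminal methyl: the oxygen stands one carbon off C6.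

Only the level changes; the reaction energies stay electronic and in the gas phase; both reaction energies are defined alike: the difference between the separate, relaxed molecules of the two sides, with the left-hand side subtracted; at neither level is a structure relaxed again: reactants and products stand as optimised at B3LYP-D3(BJ)/def2-SVP; lower means further towards the negative; at 1.0 kcal/mol or less apart, two reaction energies are too close to call.

The methyl member has a reaction energy of -66.1 kcal/mol at B3LYP-D3(BJ)/def2-SVP, the methoxymethyl member one of -69.0 kcal/mol; the two differ by 2.9 kcal/mol, with the methoxymethyl member the lower.

At ωB97M-V/def2-TZVP, -66.4 kcal/mol is computed as the reaction energy of the methyl member, -68.9 kcal/mol as that of the methoxymethyl member; the methoxymethyl member's reaction energy is the lower of the two, by 2.5 kcal/mol.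

Run the methoxymethyl member's reaction forwards and the methyl member's backwards, on paper: the energy of that exchange is the methoxymethyl member's reaction energy less the methyl member's.

Putting ωB97M-V/def2-TZVP in place of B3LYP-D3(BJ)/def2-SVP shifts the methyl member's reaction energy by -0.3 kcal/mol and the methoxymethyl member's by +0.1 kcal/mol; the difference reads -2.9 kcal/mol at B3LYP-D3(BJ)/def2-SVP and -2.5 kcal/mol at ωB97M-V/def2-TZVP and so changes by 0.4 kcal/mol.

In this class, where 420 pairs of 327 reactions are counted, 0.4 kcal/mol is the median size of a difference's change, 0.6 kcal/mol that of a reaction energy's shift; in eight pairs out of ten the change is 0.8 kcal/mol or less; ranking is possible at B3LYP-D3(BJ)/def2-SVP for 264 pairs: at ωB97M-V/def2-TZVP the ranking comes out the same in 237, opposite in none, too close to call in 27; this pair is part of that count.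

If a further pair from the class is to be judged, the difference at B3LYP-D3(BJ)/def2-SVP serves as the estimate at ωB97M-V/def2-TZVP, to within 0.8 kcal/mol eight times out of ten; the ranking is kept in 237 of 264 ranked pairs; the 0.4 kcal/mol of a difference compares with 0.6 kcal/mol for a reaction energy on its own: larger, though not double; the 0.8 kcal/mol reflects how the differences scatter, not how accurate either level is.

This pair's own difference changes by 0.4 kcal/mol between the two settings, within the rule's 0.8 kcal/mol; the ranking is the same both times: the methoxymethyl member lies lower at B3LYP-D3(BJ)/def2-SVP and at ωB97M-V/def2-TZVP.

How often such an estimate holds was counted on some computed cases of the class; for further cases it may hold less often.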